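`CO/[CH:1]=[CH:3]/[CH:4]=[CH:2]/C.FC(F)(F)[CH:8]=[O:5]>>CO[C@@H:1]1[CH:3]=[CH:4][C@H:2](C)[O:5][C@H:8]1C(F)(F)F`

`CO/[CH:1]=[CH:3]/[CH:4]=[CH:2]/C.C[CH:8]=[O:5]>>CO[C@@H:1]1[CH:3]=[CH:4][C@H:2](C)[O:5][C@H:8]1C`

As drawn, from left to right, either reaction is a hetero-Diels-Alder reaction of a diene with a heterodienophile.

One group is changed between these two drawings: the trifluoromethyl member has a trifluoromethyl group on C8, and the methyl member has a methyl group on that atom. The rest of the drawing is shared. The diene is one and the same molecule in both reactions, a chain of four carbons running C1, C3, C4, C2, with double bonds at C1-C3 and C4-C2. A methoxy group sits on C1 and a methyl group on C2. The partner is an aldehyde in each case: C8 is its carbonyl carbon, carrying one hydrogen and the changed group, and O5 is its oxygen. Two bonds form, C1-C8 and C2-O5. C1-C3, C4-C2 and C8-O5 each drop to a single bond, and C3-C4 rises to a double bond. No two atoms come apart. The changed group therefore stands directly on a reacting atom, one end of the new C1-C8 bond. Each product is a six-membered ring of C1, C3, C4, C2, O5 and C8, with one oxygen and one double bond. It carries the methoxy group on C1, the methyl group on C2, and the changed group on C8.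

For either member a barrier is the height above the separated molecules; both media are asked on one set of geometries, optimised in the gas phase; which barrier is the lower is said only for gaps over 1.0 kcal/mol; the numbers compared are electronic energies at B3LYP-D3(BJ)/def2-SVP. Each member's transition state is the exo one; the endo paths are not compared here.

In the gas phase, the trifluoromethyl member has a barrier of 13.1 kcal/mol and the methyl member one of 23.1 kcal/mol, a gap of 10.0 kcal/mol with the trifluoromethyl member as the lower.

In a conductor-like polarizable continuum model of acetonitrile the calculation gives 13.2 kcal/mol for the trifluoromethyl member and 24.8 kcal/mol for the methyl member; the gap is 11.6 kcal/mol, and the lower barrier is the trifluoromethyl member's.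

The change from the gas phase to the conductor-like model of acetonitrile moves the trifluoromethyl member's barrier by +0.1 kcal/mol and the methyl member's by +1.7 kcal/mol; with its sign, as the methyl member's barrier less the trifluoromethyl member's, the gap reads +10.0 kcal/mol and then +11.6 kcal/mol: a move of 1.6 kcal/mol.

Across 501 counted pairs of 513 reactions in this class, by size, the median move is 0.9 kcal/mol for a barrier and 0.6 kcal/mol for a gap, and eight gaps of ten move by 1.3 kcal/mol or less; counted over the 350 pairs whose gap is called in the gas phase: the same order in the conductor-like model of acetonitrile in 322, the other order in none, too close to call in 28; the count holds this pair too.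

With a further pair of the class in view, the gap in the gas phase carries over to the conductor-like model of acetonitrile as it is, within 1.3 kcal/mol in eight cases of ten; a barrier by itself moves by 0.9 kcal/mol in the median, more than a gap (0.6 kcal/mol) but less than twice as far; these numbers leave aside how near the continuum model comes to the truth.

Worked on this pair: a move of 1.6 kcal/mol, beyond the 1.3 kcal/mol that eight of ten keep; the trifluoromethyl member has the lower barrier in the gas phase and in the conductor-like model of acetonitrile alike: the order holds.

How often such an estimate holds was counted on some computed cases of the class; for further cases it may hold less often.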